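`c1ccc(CN2[CH2:9][c:8]3[c:3]([c:2](c(nc3C2)C)[CH2:6]N)-[c:4]2[cH:10]cc(c[c:1]2[Cl:5])Cl)cc1`

Start with the groups beside C3-C4, the bond that joins a pyridine ring to a dichlorophenyl ring in `c1ccc(CN2[CH2:9][c:8]3[c:3]([c:2](c(nc3C2)C)[CH2:6]N)-[c:4]2[cH:10]cc(c[c:1]2[Cl:5])Cl)cc1`. Behind energies and coordinates stands OrbMol v2, which is a neural network potential. Of the four atoms beside the axis, C2 bears a methylene carbon, C8 belongs to a fused ring, C10 bears a hydrogen and C1 bears a chlorine. That methylene carries an amino group, and the next pyridine carbon along carries a methyl. The fused ring closes through a nitrogen that holds a benzyl group, and the second chlorine sits opposite C4 on its ring. No bond forms or breaks here, and start and end are drawn alike: the two rings simply turn against each other about C3-C4. The step is the passage of two joined aromatic rings through one plane. The drawing leaves several things open. How do the two rings sit at rest? Which neighbours meet as they go through? How tight do those contacts get? Does the bond between the rings, or the angle beside it, give way? What does the turn cost, and do the two ends sit level?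

The angle between the two ring planes is about 85° in the first minimum, 3° in the transition state and about 85° in the second minimum. Going through the plane brings C8 past C10 and C2 past C1. Where C8 passes C10, H9···H10 closes to 1.69 Å at the saddle point. At the saddle point, where C2 meets C1, H6···Cl5 is down to 2.42 Å. The torsion angle C8-C3-C4-C1 is -179° at the saddle point. The potential approximates ωB97M-V with def2-TZVPD. Now the axis itself. In the first minimum C3-C4 is 1.49 Å, at the saddle point 1.52 Å, in the second minimum 1.49 Å. In the first minimum the angle C2-C3-C4 is 122°, at the saddle point 128°, in the second minimum 122°. On to the energies. Gas-phase electronic energy is meant, counted from the starting minimum, if nothing else is said. The turn costs a 39.5 kcal/mol barrier in electronic energy. The barrier is that of one starting conformer. With thermal terms added, the same step takes 41.5 kcal/mol as the free energy of activation at 298 K (low modes treated after Grimme). End minus start comes to 0.9 kcal/mol in electronic energy, and the two count as level. The free energy of the step at 298 K comes to 1.3 kcal/mol. The passage with C8 facing C1 was not computed.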